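Begin at the reactant end of the path, before any bond has started to change. The reaction as drawn is `[Cl:7][C:1][Cl:4].CC(C)(C)OC[C:9]#[CH:6]>>CC(C)(C)OC[C:9]1=[CH:6][C@:1]1([Cl:7])[Cl:4]`.

The step drawn here, read from left to right, is an addition of a singlet carbene to an alkyne (a cyclopropene forms).

What stands on the left? Two molecules. The carbene `[Cl:7][C:1][Cl:4]` is a single carbon atom, C1, bonded to two chlorine atoms, Cl7 and Cl4, and to nothing else. The alkyne `CC(C)(C)OC[C:9]#[CH:6]` has its triple bond between C6 and C9.

What sits on the two alkyne carbons? C6 is the terminal carbon and bears one hydrogen atom. C9 bears a methylene group. That methylene carbon is bonded to an oxygen atom, and the oxygen carries a tert-butyl group. The ether oxygen therefore stands one carbon away from C9, and the tert-butyl group one atom beyond the oxygen.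

Which bonds have to form? Two: C1-C6 and C1-C9, one from the carbene carbon to each alkyne carbon. The two alkyne carbons bear different groups, so these are two different bonds in the drawing: C1-C6 ends at the carbon with the hydrogen atom, C1-C9 at the carbon with the methylene group.

Does any bond break, and does any atom leave? The drawing shows neither. Every atom on the left stands again in the one product on the right.

What becomes of the bond between the alkyne carbons? C6-C9 is drawn triple on the left and double on the right.

What does the right side look like? The product `CC(C)(C)OC[C:9]1=[CH:6][C@:1]1([Cl:7])[Cl:4]` holds a three-membered ring of C1, C6 and C9, with its double bond between C6 and C9. C1 is now the saturated corner of that ring and bears both chlorine atoms, Cl7 and Cl4. C6 still bears its hydrogen atom, and C9 still bears the methylene group with the ether oxygen and the tert-butyl group, so the chain on C9 is drawn the same on both sides.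

A bond's progress is the share made of its change in Wiberg bond order from end to end of the path; the energies, electronic, in the gas phase, at B3LYP-D3(BJ)/def2-SVP, count from the complex of the two partners.

The step has a barrier of 3.1 kcal/mol and a reaction energy of -67.9 kcal/mol.

At the saddle point C1-C6 measures 2.64 Å (bond order 0.26) and C1-C9 measures 2.14 Å (bond order 0.29).

At the saddle point the two forming bonds have come 25% of their way on the mean; its class, 45 steps computed alike, has a median of 26%, with eight of ten from 18% to 31%: this step lies inside that span.

Up to a reaction energy of -66.8 kcal/mol, their median, these steps make up the more downhill half, with saddle points at a median of 26%; the other half at 24%: 2 points apart, the more downhill half the further along, but step by step the tie runs the other way (a correlation of +0.56 between reaction energy and progress): in this class the two halves do not part clearly; this step is of the more downhill half.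

Its class beside two others computed alike, in the order of their median reaction energies; each gives that median and the median of how far the bonds have come at the saddle points: this step's own class, 45 steps: -66.8 kcal/mol, 26%; 614 steps of the kind a hetero-Diels-Alder reaction of a diene with a heterodienophile: -15.4 kcal/mol, 43%; 90 steps of the kind a retro-Diels-Alder loss of an alkyne from a 7-oxanorbornadiene to a furan: +11.2 kcal/mol, 60%.

Within 8 points of the median of this step's class: there lie eight of ten or more of its steps, and so much a next step of the class has to allow for.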